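Which bonds have to be made and broken in `O=[C:9]=[CH:6]Br.C1C[CH:5]=[CH:4]O1>>O=[C:9]1[C@H:6](Br)[C@H:5]2CCO[C@@H:4]12`?

As drawn, from left to right, this step is a [2+2] cycloaddition of a ketene with an alkene to a cyclobutanone.

Two bonds form: C6-C5 and C9-C4. The double bonds C6-C9 and C4-C5 each drop to a single bond, and neither pair of atoms separates. On the left, the ketene has C9 as its central carbon, which bears the oxygen, and C6 as its end carbon, which bears bromine and one hydrogen. The alkene partner is a dihydrofuran, a five-membered ring with one oxygen in it. Its C4 is bonded to that ring oxygen and one hydrogen, and its C5 to a ring methylene and one hydrogen. On the right stands one bicyclic molecule, a four-membered ring fused to a five-membered ring. C4 and C5 are the atoms that the two rings share. C9 is the ketone carbon of the product, bonded to C6 and C4. The product is drawn with a defined configuration at C4, C5 and C6.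

The comparison is of electronic energies in the gas phase; a reaction energy is the difference between the separate, relaxed molecules of the two sides; one set of geometries, optimised at B3LYP-D3(BJ)/def2-SVP, serves both levels.

From B3LYP-D3(BJ)/def2-SVP to B3LYP-D3(BJ)/def2-TZVP this step's reaction energy goes from -29.5 kcal/mol to -23.7 kcal/mol: a shift of +5.8 kcal/mol.

For this class (85 counted steps), the median shift is +6.3 kcal/mol and eight of ten fall between +5.6 kcal/mol and +7.1 kcal/mol; this step is among those counted and lies inside that span.

For a further step in this class, the class's rule gives that step's reaction energy at B3LYP-D3(BJ)/def2-TZVP as the one at B3LYP-D3(BJ)/def2-SVP plus 6.3 kcal/mol, usually to within 0.8 kcal/mol, that span's farthest reach from its median; that margin is on the change of level alone.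

This step by the rule: -29.5 kcal/mol plus 6.3 kcal/mol comes to -23.2 kcal/mol; the calculation at B3LYP-D3(BJ)/def2-TZVP has -23.7 kcal/mol; the two values lie 0.5 kcal/mol apart, inside the margin.

How often such an estimate holds was counted on some computed cases of the class; for further cases it may hold less often.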